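`C/[N:7]=[N+:6](\C)[N-:8]C(=O)C(F)F.CC(=O)[C:3]#[CH:2]`

How high is the barrier of the step below, and what number does each kind of energy give for it?

In one reactant three nitrogens form a chain: N7 carries a methyl group, the central N6 carries a methyl group and a formal positive charge, and N8 carries a formal negative charge and an acyl group that ends in a difluoromethyl group. The other reactant is a terminal alkyne: C2 bears a hydrogen, and C3 bears an acetyl group with its ketone. The step as drawn is `C/[N:7]=[N+:6](\C)[N-:8]C(=O)C(F)F.CC(=O)[C:3]#[CH:2]>>CC(=O)[C:3]1=[CH:2][N:7](C)[N:6](C)[N:8]1C(=O)C(F)F`.

As drawn, from left to right, this step is a 1,3-dipolar cycloaddition of an azimine to an alkyne.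

Two bonds form, N7-C2 and N8-C3, and they close a five-membered ring. N7-N6 drops to a single bond, and C2-C3 drops to a double bond.

The forecaster reasoned that the acyl group on N8 would draw charge away and slow the step. The forecaster expected the difluoromethyl group to damp the nucleophilicity of N8 further. The forecaster expected the ketone on the alkyne to compensate. The reaction energy should be negative, with the triple bond and the charge-separated dipole both consumed.

Now the height itself. Barriers are counted from the separated molecules; unless something else is named they are given in electronic energy, in the gas phase, at ωB97M-V/def2-TZVP//B3LYP-D3(BJ)/def2-SVP. All the barriers that come next belong to one and the same saddle point, and each kind of energy takes its turn, starting from the bare electronic energy.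

The calculation places the step at a barrier of 8.0 kcal/mol in electronic energy above the separated molecules at ωB97M-V/def2-TZVP//B3LYP-D3(BJ)/def2-SVP in the gas phase. The blind forecast of 14.0 kcal/mol for the barrier in electronic energy above the separated molecules at ωB97M-V/def2-TZVP//B3LYP-D3(BJ)/def2-SVP in the gas phase was 6.0 kcal/mol too high.

With zero-point energy included, the step shows a barrier of 9.0 kcal/mol in electronic energy with zero-point energy above the separated molecules at ωB97M-V/def2-TZVP//B3LYP-D3(BJ)/def2-SVP in the gas phase.

The enthalpy of activation is the difference in enthalpy between the saddle point and the separated molecules: electronic energy plus zero-point and thermal energy, plus the pressure-volume term. For this step the enthalpy comes out as a barrier of 8.5 kcal/mol in enthalpy above the separated molecules at ωB97M-V/def2-TZVP//B3LYP-D3(BJ)/def2-SVP in the gas phase. Going from electronic energy to enthalpy at B3LYP-D3(BJ)/def2-SVP in the gas phase moves the barrier, counted from the separated molecules, by 0.5 kcal/mol, which counts as about the same.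

Free energy then places the step at a barrier of 22.5 kcal/mol in free energy (harmonic, 1 atm) above the separated molecules at ωB97M-V/def2-TZVP//B3LYP-D3(BJ)/def2-SVP in the gas phase. Going from electronic energy to free energy (harmonic, 1 atm) at B3LYP-D3(BJ)/def2-SVP in the gas phase raises the barrier, counted from the separated molecules, by 14.6 kcal/mol. Treating the low modes differently gives a barrier of 22.9 kcal/mol in free energy (low modes after Grimme, 1 atm) above the separated molecules at ωB97M-V/def2-TZVP//B3LYP-D3(BJ)/def2-SVP in the gas phase.

The other standard state comes next, and the harmonic treatment there gives a barrier of 20.6 kcal/mol in free energy (harmonic, 1 M) above the separated molecules at ωB97M-V/def2-TZVP//B3LYP-D3(BJ)/def2-SVP in the gas phase. With the low modes treated as before, this standard state gives a barrier of 21.0 kcal/mol in free energy (low modes after Grimme, 1 M) above the separated molecules at ωB97M-V/def2-TZVP//B3LYP-D3(BJ)/def2-SVP in the gas phase. Going from electronic energy to free energy (low modes after Grimme, 1 M) at B3LYP-D3(BJ)/def2-SVP in the gas phase raises the barrier, counted from the separated molecules, by 13.1 kcal/mol.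

Where does the step lead? The path shows a reaction energy in electronic energy between the minima at the two ends of the path at B3LYP-D3(BJ)/def2-SVP in the gas phase that comes to -58.2 kcal/mol. Its two ends also show a reaction energy in electronic energy between the minima at the two ends of the path at ωB97M-V/def2-TZVP//B3LYP-D3(BJ)/def2-SVP in the gas phase that comes to -57.2 kcal/mol. The separated molecules give a reaction energy in electronic energy between the separate, relaxed molecules of the two sides at ωB97M-V/def2-TZVP//B3LYP-D3(BJ)/def2-SVP in the gas phase that comes to -66.4 kcal/mol. The blind forecast of -46.0 kcal/mol for the reaction energy in electronic energy between the separate, relaxed molecules of the two sides at ωB97M-V/def2-TZVP//B3LYP-D3(BJ)/def2-SVP in the gas phase was 20.4 kcal/mol too high.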